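`[H]/N=[CH:8]\[C:2](=C)[N:3]=[CH2:6]`

Two bonds carry this rearrangement: C8-N3 forms and C2-C8 breaks. In the reactant `[H]/N=[CH:8]\[C:2](=C)[N:3]=[CH2:6]` the imine carbon C8 is attached to C2, which also bears a terminal methylene group and the nitrogen N3; N3 in turn is doubly bonded to the methylene carbon C6. In the product `[H]/N=[CH:8]\[N+:3](=[CH2:6])[C-:2]=C` the same C8 is attached to N3. The whole imine group has thus moved from carbon to the neighbouring nitrogen. As drawn, the product carries a formal positive charge on N3 and a formal negative charge on C2, whereas the reactant is drawn without formal charges. At the saddle point the reacting atoms C2, N3 and C8 form a ring of three atoms. All stationary points were optimised at B3LYP-D3(BJ)/def2-SVP, and the other levels enter as single points on those geometries.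

What remains open is quantitative. How high is the barrier for such a shift, and how does the number move when the level is changed while the geometries stay as they are? A convention is needed at this point: barriers are counted from the minimum at the reactant end of the path; unless something else is named they are given in electronic energy, in the gas phase, at B3LYP-D3(BJ)/def2-SVP.

For the height of the saddle point, on the geometries optimised at B3LYP-D3(BJ)/def2-SVP, the saddle point's and those of the minima on both sides, the barrier in electronic energy above the minimum at the reactant end of the path in the gas phase comes to 76.7 kcal/mol at B3LYP-D3(BJ)/def2-SVP, 79.1 kcal/mol at M06-2X/def2-TZVP and 82.1 kcal/mol at ωB97M-V/def2-TZVP.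

The energy of the charge-separated product is treated separately. At the geometry's own level the step has a 54.9 kcal/mol reaction energy in electronic energy between the minima at the two ends of the path at B3LYP-D3(BJ)/def2-SVP in the gas phase. The next level yields a 57.7 kcal/mol reaction energy in electronic energy between the minima at the two ends of the path at M06-2X/def2-TZVP//B3LYP-D3(BJ)/def2-SVP in the gas phase. The third yields a 59.6 kcal/mol reaction energy in electronic energy between the minima at the two ends of the path at ωB97M-V/def2-TZVP//B3LYP-D3(BJ)/def2-SVP in the gas phase.

The shifts of the barrier come next, in the same order of levels. Set against B3LYP-D3(BJ)/def2-SVP, M06-2X/def2-TZVP//B3LYP-D3(BJ)/def2-SVP raises the barrier, counted from the minimum at the reactant end of the path, by 2.3 kcal/mol, both in electronic energy in the gas phase. Set against B3LYP-D3(BJ)/def2-SVP, ωB97M-V/def2-TZVP//B3LYP-D3(BJ)/def2-SVP raises the barrier, counted from the minimum at the reactant end of the path, by 5.3 kcal/mol, both in electronic energy in the gas phase.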